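Start with what sits on the reacting atoms in `[H]/N=[CH:5]/[CH:7]=[C:3]=N`. C5 is an imine carbon: it carries H5, it is doubly bonded to a nitrogen that bears a hydrogen of its own, and it is singly bonded to C7. C7 is the middle carbon of the chain and carries one hydrogen. C3 has no hydrogen at all; it is doubly bonded to C7 on one side and to the terminal nitrogen on the other. In the product `[H]/N=[CH:3]\[CH:7]=[C:5]=N` the two outer carbons have traded roles. The C5-H5 bond breaks and the C3-H5 bond forms. In the drawn structures C5-C7 rises to a double bond, and C7-C3 drops to a single bond. H5, C5, C7 and C3 are the reacting atoms, so the hydrogen has to cross over C7 in a ring of four atoms.

From the structures alone, the forecaster reasoned that the two outer carbons are equivalent ends of the same rearrangement. It reasoned that reactant and product share one constitution, so the saddle point should sit midway along the path. The hydrogen was expected to bridge both carbons there, and the two bonds to H5 would then change together. The forecaster thought that nothing in the chain could hold the hydrogen partway, so the path should run in a single stage. On the height of the barrier, the forecaster argued that a hydrogen crossing in such a tight ring should cost a great deal. It thought that the nitrogen ends and the cumulated carbon would ease the cost somewhat.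

Now to the path itself, with two conventions set down beforehand. For the energies, unless something else is named, an energy here is an electronic energy at B3LYP-D3(BJ)/def2-SVP in the gas phase, and a barrier is counted from the minimum at the reactant end of the path. For the bonds, by bond order is meant the Wiberg bond order in the IAO basis.

The place to look near the reactant end is H5 and its two carbon neighbours: 6% into the stretch of the path in which the bonds change, the electronic energy at B3LYP-D3(BJ)/def2-SVP in the gas phase stands at 35.9 kcal/mol above the minimum at the reactant end of the path; C3-H5 is 1.87 Å long (bond order 0.05), C5-H5 is 1.14 Å long (0.85). Where does the top of the hill come? According to the calculation, the transition state lies at 48% of the stretch of the path in which the bonds change. On that placement, the blind forecast that the transition state would be central holds: judged by how far the bond changes have come, the transition state is central.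

Beyond the top, the same two distances to H5 are again the thing to watch. On the product side, 74% into the stretch of the path in which the bonds change, the electronic energy at B3LYP-D3(BJ)/def2-SVP in the gas phase stands at 47.1 kcal/mol above the minimum at the reactant end of the path; C3-H5 is 1.20 Å long (bond order 0.75), C5-H5 is 1.71 Å long (0.12). What of the sequence of the two bond changes? The blind forecast that the two bonds would change together along the path is left without a verdict here. As to the profile of the path as a whole, the forecast that the path would run in one stage holds: the path has a single stage.

That leaves the height of the climb. The path's own level yields a barrier in electronic energy above the minimum at the reactant end of the path at B3LYP-D3(BJ)/def2-SVP in the gas phase that comes to 58.3 kcal/mol. A single-point energy on the same geometries returns a barrier in electronic energy above the minimum at the reactant end of the path at ωB97M-V/def2-TZVP//B3LYP-D3(BJ)/def2-SVP in the gas phase that comes to 63.0 kcal/mol. Set against the path's own value, the blind forecast of 62.0 kcal/mol for the barrier in electronic energy above the minimum at the reactant end of the path at B3LYP-D3(BJ)/def2-SVP in the gas phase came out 3.7 kcal/mol too high.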